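In `FC(F)[C:7]#[CH:4].C[S:1][OH:2]>>C[S@:1]([C:7](C(F)F)=[CH2:4])=[O:2]`, the bonds C4-H2 and C7-S1 have to be made and the bond O2-H2 has to be broken: H2 passes from O2 to C4, and S1 attaches to C7. The alkyne is terminal: C4 is its end carbon and carries one hydrogen, while C7, the inner carbon of the triple bond, carries a difluoromethyl group. The other molecule is methanesulfenic acid, in which S1 bears a methyl group and a single bond to O2, and O2 bears H2. In the product, a vinyl sulfoxide, C4 is a methylene end, C4-C7 is a double bond, C7 bears S1 beside the difluoromethyl group, and S1 bears O2 by a double bond.

The numbers of 38 reactions of our own computing, each, as drawn, a syn addition of a sulfenic acid to an alkyne over five centres, giving the vinyl sulfoxide, stand together on a card (a summary in numbers, counted over reactions of one class) of this reaction's class; without exception they pair ethyne or a terminal alkyne with methanesulfenic acid or another sulfenic acid; their size: 5 to 9 non-hydrogen atoms in all. Among the card's reactions the group on the triple bond and the group on the sulfur of a sulfenic acid change. All energies here are electronic, at ωB97M-V/def2-TZVP//B3LYP-D3(BJ)/def2-SVP in the gas phase, and a barrier is measured from the separated molecules. With 13.2 kcal/mol as their median, eight of ten of the card's barriers fall between 8.6 kcal/mol and 15.7 kcal/mol. The card checks itself: one member is left out and estimated by the median of the rest, and so each in turn; the mean miss is 1.9 kcal/mol, and for 61% of the members the estimate comes within two kcal/mol. Estimated from the other members alone, this reaction's barrier is 13.2 kcal/mol. Computed, this reaction's barrier comes to 8.7 kcal/mol. Among the card's barriers this one lies at the lower edge of the span that holds eight of ten, within 0.1 kcal/mol of that end. The estimate missed by 4.5 kcal/mol, too high; that is larger than the card's mean error of 1.9 kcal/mol. At the saddle point, for C4-H2 the card's middle eight tenths run from 1.43 Å to 1.59 Å, the card's estimate is 1.45 Å, the calculated length 1.55 Å; for C7-S1 the card's middle eight tenths run from 2.32 Å to 2.42 Å, the card's estimate is 2.38 Å, the calculated length 2.32 Å; for O2-H2 the card's middle eight tenths run from 1.08 Å to 1.17 Å, the card's estimate is 1.16 Å, the calculated length 1.10 Å.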